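Groups first, as drawn: `c1cc(ccc1-c1cc2cc(oc2cc1)[C@@:8]([O:3][C:9](=[O:4])C)(c1ccc(cc1)-c1ccc(CC)cc1)[CH:6](C)C)CC>>c1(cc2cc(oc2cc1)[C:8](=[C:6](C)C)c1ccc(-c2ccc(CC)cc2)cc1)-c1ccc(cc1)CC.C[C:9]([OH:4])=[O:3]`. C8 is a tertiary carbon. It carries the acetate oxygen O3, a phenyl ring bearing a second, ethyl-substituted phenyl ring, and a benzofuran ring attached through the carbon next to its ring oxygen. Next door, C6 carries two methyl groups and H6. O3 is bonded to the carbonyl carbon C9, and the carbonyl oxygen is O4.

As drawn, the step is a loss of acetic acid from an acetate.

Bond bookkeeping from the drawing: O4-H6 forms, C8-O3 breaks and C6-H6 breaks. C9-O4 falls to a single bond, O3-C9 becomes double, and C8-C6 becomes double.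

What would one guess from the structures alone? The forecaster pictured a transition state like a tight ion pair of carbocation and acetate. It reasoned that the substituents on C8 would be decisive. The forecaster argued that the aryl rings and the benzofuran group should strongly stabilise a cation at C8. It expected this to lower the barrier, while charge separation in the gas phase should still cost a good deal. The forecaster reasoned that so well stabilised a cation would leave the proton transfer behind the heterolysis. H6 should then sit roughly between C6 and O4, somewhat closer to C6.

Both energies and geometries rest on OrbMol v2 (a neural network potential). The potential approximates ωB97M-V with def2-TZVPD. Each electronic energy includes a correction from a small network trained on related steps at the potential's target DFT level.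

Setting for what comes next: the measure is gas-phase free energy (298 K and 1 atm, low modes after Grimme), from the minimum at the start of the path. One more definition: GFN2-xTB gave the bond orders, of Wiberg's kind.

Geometry, picture by picture. The reactant has C8-O3 at 1.46 Å at the reactant end of the path and a C6-H6 distance of 1.09 Å at the reactant end. The saddle point shows 1.57 Å for O4-H6 and 2.44 Å for C8-O3 and 1.19 Å for C6-H6. The acetic acid on the product side carries O4-H6 at 0.98 Å in the path's last minimum.

On the oxygen side of H6, the blind forecast of 1.38 Å for O4-H6 at the transition state is 0.19 Å shorter than the calculated value.

The forecast of 1.27 Å for C6-H6 is 0.08 Å longer than the calculated value.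

Bond orders give the same saddle point in another form. Around H6, the computation returns O4-H6 with a bond order of 0.19 and C6-H6 with a bond order of 0.62. Within the acetate unit there is C9-O4 with a bond order of 1.41 and O3-C9 with a bond order of 1.53. On the carbon side, the structure has C8-O3 with a bond order of 0.09 and C8-C6 with a bond order of 1.22.

How high is the saddle point? The step needs an activation barrier of 34.9 kcal/mol. The path started from one initial conformer.

The blind guess of 28.0 kcal/mol for the barrier lies 6.9 kcal/mol under the calculated value.

For the products, the calculation finds a reaction energy of -7.3 kcal/mol between the two end minima, where the products remain together as one complex. The thermal terms stem from the uncorrected potential.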